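`COC(=O)CC[C@@:9]1([O:8]C)[N:5]=[N:6]1`

The carbon C9 carries a methoxy group through O8 and a chain of two methylene groups that ends in a methyl ester, and it is bonded to both N5 and N6, which are joined to each other by a double bond. The ring of the molecule has three members: one carbon and two nitrogens. The reaction in question is `COC(=O)CC[C@@:9]1([O:8]C)[N:5]=[N:6]1>>COC(=O)CC[C:9][O:8]C.[N:5]#[N:6]`. As drawn, from left to right, this step is a loss of dinitrogen from a diazirine to a carbene. C9-N5 and C9-N6 break in the same step. N5-N6, drawn double in the ring, is drawn triple in the dinitrogen on the right. C9 is left with two bonds, one to O8 and one to the chain. How high is the saddle point between these two sides, and how far does that height differ from one level of theory to another? What reaction energy does each level assign to the step?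

The saddle point and the minima on both sides were optimised at B3LYP-D3(BJ)/def2-SVP, and every other level is a single point on those geometries. What follows is electronic energy at B3LYP-D3(BJ)/def2-SVP in the gas phase wherever nothing else is named, with each barrier counted from the reactant at its lowest located minimum. The geometry's own level gives a 26.7 kcal/mol barrier in electronic energy above the reactant at its lowest located minimum at B3LYP-D3(BJ)/def2-SVP in the gas phase. For the step as a whole, the calculation arrives at a reaction energy in electronic energy between the separate, relaxed molecules of the two sides at B3LYP-D3(BJ)/def2-SVP in the gas phase that comes to -1.8 kcal/mol.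

The first single point keeps the basis set and omits the dispersion term. This level yields a 26.1 kcal/mol barrier in electronic energy above the reactant at its lowest located minimum at B3LYP/def2-SVP//B3LYP-D3(BJ)/def2-SVP in the gas phase. Its figure for the step as a whole is a reaction energy in electronic energy between the separate, relaxed molecules of the two sides at B3LYP/def2-SVP//B3LYP-D3(BJ)/def2-SVP in the gas phase that comes to -6.0 kcal/mol. At B3LYP-D3(BJ)/def2-SVP, in electronic energy, the D3(BJ) dispersion term moves the barrier, counted from the reactant at its lowest located minimum, by 0.6 kcal/mol, which counts as about the same.

The next single point restores the dispersion term and changes the basis set. Here the calculation arrives at a 25.1 kcal/mol barrier in electronic energy above the reactant at its lowest located minimum at B3LYP-D3(BJ)/6-31G(d)//B3LYP-D3(BJ)/def2-SVP in the gas phase. The two sides of the step stand apart by a reaction energy in electronic energy between the separate, relaxed molecules of the two sides at B3LYP-D3(BJ)/6-31G(d)//B3LYP-D3(BJ)/def2-SVP in the gas phase that comes to -0.6 kcal/mol. Set against B3LYP-D3(BJ)/def2-SVP, B3LYP-D3(BJ)/6-31G(d)//B3LYP-D3(BJ)/def2-SVP lowers the barrier, counted from the reactant at its lowest located minimum, by 1.6 kcal/mol, both in electronic energy in the gas phase.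

Two of the remaining levels share one functional and differ in basis set. The first of the pair yields a 30.0 kcal/mol barrier in electronic energy above the reactant at its lowest located minimum at ωB97X-D/6-311+G(d,p)//B3LYP-D3(BJ)/def2-SVP in the gas phase. Alongside it stands a reaction energy in electronic energy between the separate, relaxed molecules of the two sides at ωB97X-D/6-311+G(d,p)//B3LYP-D3(BJ)/def2-SVP in the gas phase that comes to -5.4 kcal/mol. Set against B3LYP-D3(BJ)/def2-SVP, ωB97X-D/6-311+G(d,p)//B3LYP-D3(BJ)/def2-SVP raises the barrier, counted from the reactant at its lowest located minimum, by 3.3 kcal/mol, both in electronic energy in the gas phase. The second of the pair yields a 29.4 kcal/mol barrier in electronic energy above the reactant at its lowest located minimum at ωB97X-D/def2-TZVP//B3LYP-D3(BJ)/def2-SVP in the gas phase. Alongside it stands a reaction energy in electronic energy between the separate, relaxed molecules of the two sides at ωB97X-D/def2-TZVP//B3LYP-D3(BJ)/def2-SVP in the gas phase that comes to -6.0 kcal/mol. Set against B3LYP-D3(BJ)/def2-SVP, ωB97X-D/def2-TZVP//B3LYP-D3(BJ)/def2-SVP raises the barrier, counted from the reactant at its lowest located minimum, by 2.7 kcal/mol, both in electronic energy in the gas phase.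

The last level keeps that basis set and brings in another functional. It delivers a 28.6 kcal/mol barrier in electronic energy above the reactant at its lowest located minimum at ωB97M-V/def2-TZVP//B3LYP-D3(BJ)/def2-SVP in the gas phase. For the step as a whole it delivers a reaction energy in electronic energy between the separate, relaxed molecules of the two sides at ωB97M-V/def2-TZVP//B3LYP-D3(BJ)/def2-SVP in the gas phase that comes to -8.5 kcal/mol. Set against B3LYP-D3(BJ)/def2-SVP, ωB97M-V/def2-TZVP//B3LYP-D3(BJ)/def2-SVP raises the barrier, counted from the reactant at its lowest located minimum, by 1.9 kcal/mol, both in electronic energy in the gas phase.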